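Which bonds have to be made and broken when the two molecules in `C[N:6]=[N+:5]=[N-:1].COC(=O)[C:2]#[C:3]C(F)(F)F>>COC(=O)[c:2]1[n:6](C)[n:5][n:1][c:3]1C(F)(F)F` become the single ring on the right?

The step drawn here, read from left to right, is a 1,3-dipolar cycloaddition of an azide to an alkyne.

Two new bonds have to be made, N6-C2 and N1-C3, each joining a nitrogen end of the azide to a carbon of the alkyne. On the broken side, no atom in the drawing loses a partner. C2-C3 is a triple bond on the left and a ring bond on the right.

Now the molecules themselves. The first on the left is methyl azide, a chain of three nitrogens, N6, N5 and N1, joined by double bonds. A methyl group sits on N6, the formal plus charge on N5 and the formal minus charge on N1. The second is an alkyne with a methyl ester group on C2 and a trifluoromethyl group on C3.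

On the right stands one neutral molecule, a triazole, whose five-membered ring runs N6, N5, N1, C3, C2 and back to N6. The methyl-bearing N6 is bonded to the ester-bearing C2, and N1 is bonded to C3, which carries the trifluoromethyl group. N5 lies between the two other ring nitrogens and carries no substituent.

Each reaction energy is taken between the separate, relaxed molecules of the two sides; all energies are electronic energies in the gas phase; both levels are run on one set of geometries, from B3LYP-D3(BJ)/def2-SVP. This step's reaction energy reads -82.5 kcal/mol at M06-2X/def2-TZVP and -85.1 kcal/mol at ωB97M-V/def2-TZVP; the shift is -2.6 kcal/mol. In this class, with 427 steps counted, the shift has its median at -3.5 kcal/mol; -4.5 kcal/mol to -3.1 kcal/mol holds eight of ten; this step, one of those counted, lies over that span. For a further step of this class, the reaction energy at ωB97M-V/def2-TZVP is estimated as the one at M06-2X/def2-TZVP less 3.5 kcal/mol; 1.0 kcal/mol is the margin (how far that span reaches from its median); what the margin covers is the shift's spread among the counted steps, not the error of either level. Worked on this step, -82.5 kcal/mol less 3.5 kcal/mol makes -86.0 kcal/mol; the value computed at ωB97M-V/def2-TZVP is -85.1 kcal/mol, a gap of 0.9 kcal/mol, inside the margin; a step beyond the span's end nearer the median can still lie inside the margin, which is the span's longer side.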